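`O=C1CC[N+:4](=[CH2:7])[N-:2]1.COB(OC)[C:3]#[CH:8]`

The question is what exchanging the dimethoxyboryl group on C3 of the alkyne for a trimethylsilyl group does to the barrier of this cycloaddition and to its transition state.

The structures come first. The dimethoxyboryl member is drawn `O=C1CC[N+:4](=[CH2:7])[N-:2]1.COB(OC)[C:3]#[CH:8]>>COB(OC)[C:3]1=[CH:8][CH2:7][N:4]2CCC(=O)[N:2]21`, and the trimethylsilyl member is drawn `O=C1CC[N+:4](=[CH2:7])[N-:2]1.C[Si](C)(C)[C:3]#[CH:8]>>C[Si](C)(C)[C:3]1=[CH:8][CH2:7][N:4]2CCC(=O)[N:2]21`. Both use the same cyclic partner, `[CH2:7]=[N+:4]1CCC(=O)[N-:2]1`, which carries a methylene end, C7, on the positively charged N4. The negatively charged N2 is bonded to N4 and to the carbonyl carbon of the ring. On the alkyne, C8 carries hydrogen and C3 carries the group that is varied. Two bonds form, C7-C8 at one end and N2-C3 at the other, while C7-N4 drops to a single bond and C3-C8 drops from a triple to a double bond. The varied group therefore sits directly on an atom that takes on a new bond.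

The forecaster reasoned that the barrier would hang on how well the alkyne takes up electron density from N2 and on how much resistance the group on C3 offers to that nitrogen. The empty p orbital on boron should pull down the alkyne's empty orbital, and the forecaster mistakenly took it to leave C3 electron-poor for N2 to attack, though such a π acceptor makes the far carbon, C8, the electrophilic one. The flat boron should also offer the nitrogen little resistance. The forecaster thought the trimethylsilyl group would do little to the alkyne's empty orbital. Its tetrahedral shape on C3 was thought to resist the approach of the nitrogen. The forecaster concluded that the dimethoxyboryl member would have the lower barrier, and it guessed a figure for the gap.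

Unless something else is named, an energy here is an electronic energy at ωB97M-V/def2-TZVP on geometries from B3LYP-D3(BJ)/def2-SVP in the gas phase and a barrier is counted from the separated molecules. On the direction of the effect, the blind forecast that the dimethoxyboryl member would have the lower barrier holds: the barrier in electronic energy above the separated molecules at ωB97M-V/def2-TZVP//B3LYP-D3(BJ)/def2-SVP in the gas phase for the dimethoxyboryl member, 4.4 kcal/mol, is lower than that for the trimethylsilyl member, 7.7 kcal/mol. The blind forecast of 4.0 kcal/mol for the gap by which the dimethoxyboryl member would lie below the other, both barriers taken in electronic energy above the separated molecules at ωB97M-V/def2-TZVP//B3LYP-D3(BJ)/def2-SVP in the gas phase, came out 0.7 kcal/mol too large, which counts as a hit. From one member to the other, the barrier in electronic energy above the separated molecules at ωB97M-V/def2-TZVP//B3LYP-D3(BJ)/def2-SVP in the gas phase of the dimethoxyboryl member lies 3.3 kcal/mol below that of the trimethylsilyl member.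

Now the transition states. By bond order is meant the Wiberg bond order in the IAO basis, by charge the IAO charge, at B3LYP-D3(BJ)/def2-SVP. The varied group stands on C3, and the atom to look at is C3 itself. In the calculation, the charge on C3 at the transition state of the dimethoxyboryl member, -0.11 e, is more positive than that at the transition state of the trimethylsilyl member, -0.28 e.

The two new bonds and the remaining reacting atoms come next. The two members are about the same in the C7-C8 distance, the N2-C3 distance, the charge on C7, the charge on N2 and the charge on C8, all at the transition state. Within each member the two new bonds can be set against each other: at the transition state of the dimethoxyboryl member, C7-C8 is further along than N2-C3, and C7-C8 is further along than N2-C3 at the transition state of the trimethylsilyl member. As for the position on the path, the transition state is early in both members.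

The step ends at `COB(OC)[C:3]1=[CH:8][CH2:7][N:4]2CCC(=O)[N:2]12` and `C[Si](C)(C)[C:3]1=[CH:8][CH2:7][N:4]2CCC(=O)[N:2]12`, each with its group still on C3. For these two products, the reaction energy in electronic energy between the separate, relaxed molecules of the two sides at ωB97M-V/def2-TZVP//B3LYP-D3(BJ)/def2-SVP in the gas phase for the trimethylsilyl member, -55.2 kcal/mol, and that for the dimethoxyboryl member, -55.7 kcal/mol, are about the same.

For the same two transition states, the barrier in electronic energy above the separated molecules at B3LYP-D3(BJ)/def2-SVP in the gas phase for the trimethylsilyl member, 0.8 kcal/mol, is higher than that for the dimethoxyboryl member, -2.1 kcal/mol.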